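Can a calculation tell you which way round `c1ccc([C:4]#[N+:7][CH2-:3])cc1` adds across the triple bond of `c1coc([C:6]#[CH:5])n1`? Start with the structures. In the molecule on the left, C4 carries the phenyl ring and is joined to N7, and N7 is joined to the methylene end, C3. In the molecule on the right, C6 carries the oxazole ring, while C5 carries a hydrogen. C3 and C4 must each bond to an alkyne carbon. Each product holds a new five-membered ring. How many ways can the two molecules meet? Two.

On the path named substituted carbon at unsubstituted carbon, `c1ccc([C:4]#[N+:7][CH2-:3])cc1.c1coc([C:6]#[CH:5])n1>>c1ccc([C:4]2=[N:7][CH2:3][C:6](c3ncco3)=[CH:5]2)cc1`, C4-C5 forms and C3-C6 forms. On the path named substituted carbon at substituted carbon, `c1ccc([C:4]#[N+:7][CH2-:3])cc1.c1coc([C:6]#[CH:5])n1>>c1ccc([C:4]2=[N:7][CH2:3][CH:5]=[C:6]2c2ncco2)cc1`, C4-C6 forms and C3-C5 forms. With C3-C6 in place, the oxazole ring stands next to the methylene carbon of the new ring. With C4-C6 in place, it stands next to the carbon that bears the phenyl ring. Two things are open for you now. How far have the new bonds come at each transition state? And how high is each barrier?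

Take the two new bonds on the substituted carbon at unsubstituted carbon path. The optimised structure has lengths of 2.50 Å for C4-C5 and 2.55 Å for C3-C6 at the transition state of the substituted carbon at unsubstituted carbon path. To go beyond distances, you need a measure of bonding: by bond order is meant the Wiberg bond order in the IAO basis, at B3LYP-D3(BJ)/def2-SVP. On that measure, C4-C5 has covered 17% of the way to its product bond order at the transition state of the substituted carbon at unsubstituted carbon path, and C3-C6 has covered 15% of the way to its product bond order.

Now put the same questions to C4-C6 and C3-C5. The calculation finds lengths of 2.54 Å for C4-C6 and 2.44 Å for C3-C5 at the transition state of the substituted carbon at substituted carbon path. As for bonding, C4-C6 has covered 14% of the way to its product bond order, and C3-C5 has covered 21% of the way to its product bond order.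

How high are the barriers? Before you read any energy, fix the convention: what follows is electronic energy at ωB97M-V/def2-TZVP on geometries from B3LYP-D3(BJ)/def2-SVP in the gas phase wherever nothing else is named, with each barrier counted from the separated molecules. Set side by side, the barrier in electronic energy above the separated molecules at ωB97M-V/def2-TZVP//B3LYP-D3(BJ)/def2-SVP in the gas phase on the substituted carbon at unsubstituted carbon path, 3.3 kcal/mol, and that on the substituted carbon at substituted carbon path, 3.7 kcal/mol, are about the same. Put as a gap, the barrier in electronic energy above the separated molecules at ωB97M-V/def2-TZVP//B3LYP-D3(BJ)/def2-SVP in the gas phase of the substituted carbon at substituted carbon path and that of the substituted carbon at unsubstituted carbon path lie 0.4 kcal/mol apart, which counts as about the same. So what becomes of the opening question? The substituted carbon at unsubstituted carbon path and the substituted carbon at substituted carbon path lie too close to name a winner.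

What can you still tell apart at the two transition states? Begin with their place on the path: the transition state is early in both paths. Next, compare the two forming bonds within each structure. C4-C5 at the transition state of the substituted carbon at unsubstituted carbon path, 2.50 Å, is shorter than C3-C6, 2.55 Å. Going by bond order on that path, at the transition state of the substituted carbon at unsubstituted carbon path, C4-C5 and C3-C6 are about equally far along. And on the other path? C4-C6 at the transition state of the substituted carbon at substituted carbon path, 2.54 Å, is longer than C3-C5, 2.44 Å.

What about the two products? The reaction energy in electronic energy between the separate, relaxed molecules of the two sides at ωB97M-V/def2-TZVP//B3LYP-D3(BJ)/def2-SVP in the gas phase on the substituted carbon at unsubstituted carbon path, -102.7 kcal/mol, is lower than that on the substituted carbon at substituted carbon path, -97.0 kcal/mol. Last, you can read the barriers off the geometry calculation too: the barrier in electronic energy above the separated molecules at B3LYP-D3(BJ)/def2-SVP in the gas phase on the substituted carbon at unsubstituted carbon path, 0.5 kcal/mol, and that on the substituted carbon at substituted carbon path, 0.8 kcal/mol, are about the same.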